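`C/[N:5]=[CH:6]/[CH:8]=[C:7](/C(=O)C(F)(F)F)[CH3:2]`

We have a methyl group on N5, and on C7 we have the trifluoroacetyl group right beside the methyl carbon C2: `C/[N:5]=[CH:6]/[CH:8]=[C:7](/C(=O)C(F)(F)F)[CH3:2]>>C[NH:5]/[CH:6]=[CH:8]\[C:7](C(=O)C(F)(F)F)=[CH2:2]`. Let us take the board slowly. The H2-N5 bond forms and the H2-C2 bond breaks. Along the chain, C2-C7 rises to a double bond, C7-C8 drops to a single bond, C8-C6 rises to a double bond and C6-N5 drops to a single bond.

The step drawn here, read from left to right, is a [1,5] sigmatropic shift of hydrogen from a methyl group, cis to the imine carbon and facing the lone pair of nitrogen, to the nitrogen of a 1-azadiene, giving a dienamine.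

What would one expect from these structures alone? The forecaster reasoned that the trifluoroacetyl group should make the hydrogens on C2 somewhat acidic and should ease the shift a little. The forecaster thought that the methyl group on N5 would help that nitrogen accept the hydrogen. The forecaster judged that stretching a carbon-hydrogen bond of the methyl group toward the lone pair of N5 would outweigh those two effects. The forecaster argued that the reactant should be very stable with its imine conjugated to an alkene that bears an acceptor. The product would gain a dienamine, but its terminal methylene would be less substituted and its donor would stand out of conjugation with the carbonyl. The forecaster concluded that the product should lie uphill of the reactant.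

Before any number we settle our terms: unless something else is named, an energy here is an electronic energy at ωB97M-V/def2-TZVP on geometries from B3LYP-D3(BJ)/def2-SVP in the gas phase and a barrier is counted from the reactant at its lowest located minimum. The calculation gives a 30.4 kcal/mol barrier at ωB97M-V/def2-TZVP//B3LYP-D3(BJ)/def2-SVP in the gas phase, in electronic energy, above the reactant at its lowest located minimum. As for the height of this step, the blind forecast of 34.0 kcal/mol for the barrier in electronic energy above the reactant at its lowest located minimum at ωB97M-V/def2-TZVP//B3LYP-D3(BJ)/def2-SVP in the gas phase proved 3.6 kcal/mol too high.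

From the bare electronic energy we now go on through the other kinds. Zero-point energy is the vibrational energy that a molecule keeps even at absolute zero. With that term included, we have a 27.6 kcal/mol barrier at ωB97M-V/def2-TZVP//B3LYP-D3(BJ)/def2-SVP in the gas phase, in electronic energy with zero-point energy, above the reactant at its lowest located minimum. Enthalpy comes next, with a 27.0 kcal/mol barrier at ωB97M-V/def2-TZVP//B3LYP-D3(BJ)/def2-SVP in the gas phase, in enthalpy, above the reactant at its lowest located minimum. Free energy in the harmonic treatment gives a 28.4 kcal/mol barrier at ωB97M-V/def2-TZVP//B3LYP-D3(BJ)/def2-SVP in the gas phase, in free energy (harmonic, 1 atm), above the reactant at its lowest located minimum. The low modes after Grimme give a 28.3 kcal/mol barrier at ωB97M-V/def2-TZVP//B3LYP-D3(BJ)/def2-SVP in the gas phase, in free energy (low modes after Grimme, 1 atm), above the reactant at its lowest located minimum. Going over to the other standard state, we reach a 28.4 kcal/mol barrier at ωB97M-V/def2-TZVP//B3LYP-D3(BJ)/def2-SVP in the gas phase, in free energy (harmonic, 1 M), above the reactant at its lowest located minimum and a 28.3 kcal/mol barrier at ωB97M-V/def2-TZVP//B3LYP-D3(BJ)/def2-SVP in the gas phase, in free energy (low modes after Grimme, 1 M), above the reactant at its lowest located minimum.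

Where does the count begin? The minimum at the reactant end of the path is a starting point of its own, and from there we find a 30.4 kcal/mol barrier at ωB97M-V/def2-TZVP//B3LYP-D3(BJ)/def2-SVP in the gas phase, in electronic energy, above the minimum at the reactant end of the path.

Now to where the step leads. The path ends with a reaction energy of 4.3 kcal/mol at ωB97M-V/def2-TZVP//B3LYP-D3(BJ)/def2-SVP in the gas phase, in electronic energy, between the minima at the two ends of the path. We also note a reaction energy of 3.8 kcal/mol at B3LYP-D3(BJ)/def2-SVP in the gas phase, in electronic energy, between the minima at the two ends of the path. The step carries a reaction energy of 4.4 kcal/mol at ωB97M-V/def2-TZVP//B3LYP-D3(BJ)/def2-SVP in the gas phase, in electronic energy, between the reactant and the product, each at its lowest located minimum. The blind forecast of 3.0 kcal/mol for the reaction energy in electronic energy between the reactant and the product, each at its lowest located minimum at ωB97M-V/def2-TZVP//B3LYP-D3(BJ)/def2-SVP in the gas phase proved 1.4 kcal/mol too low, which counts as a hit.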